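On the left of `CC[C:7](=O)[N:9](C)/[CH:8]=[N:1]/C1CCC1>>CC[C:7](=O)[N:1](C1CCC1)/[CH:8]=[N:9]/C`, the carbonyl carbon C7 carries an ethyl group and a doubly bonded oxygen, and its third bond goes to N9. N9 also bears a methyl group and is singly bonded to C8. C8 carries one hydrogen and is doubly bonded to N1, which bears a cyclobutyl ring. That leaves N9 with three single bonds and N1 with one double and one single bond. Neither structure carries a formal charge. As drawn, from left to right, this step is a 1,3-shift of an acyl group between the two nitrogens of an amidine. At C7, the bond C7-N9 breaks and C7-N1 forms. C8 stands between the two nitrogens and takes part through its two bonds to them: N9-C8 rises to a double bond and C8-N1 drops to a single bond. The product `CC[C:7](=O)[N:1](C1CCC1)/[CH:8]=[N:9]/C` is new in two ways: N1 now bears C7, C8 and the cyclobutyl ring through three single bonds, and N9 now bears the methyl group and a double bond to C8. Gas phase, electronic energies, barriers from the reactant at its lowest located minimum; the geometries come from B3LYP-D3(BJ)/def2-SVP. 40.3 kcal/mol at B3LYP-D3(BJ)/def2-SVP, 40.0 kcal/mol at B3LYP-D3(BJ)/def2-TZVP: this step's barrier moves by -0.3 kcal/mol between the two. The median move among 86 steps of its class computed alike is +0.1 kcal/mol; eight of ten are found in the span from -0.5 kcal/mol to +1.0 kcal/mol: this step lies inside that span. The class's median move is small, +0.1 kcal/mol, so it is the allowance that counts; the class's median added to the barrier at B3LYP-D3(BJ)/def2-SVP estimates the barrier at B3LYP-D3(BJ)/def2-TZVP for a next step computed alike, 0.9 kcal/mol being the allowance: eight of ten or more of the counted steps lay inside. For this step the sum of 40.3 kcal/mol and the median is 40.4 kcal/mol; the barrier at B3LYP-D3(BJ)/def2-TZVP is 40.0 kcal/mol, 0.4 kcal/mol away, within the allowance; without the median the distance is 0.3 kcal/mol; for this one step adding the median widens the miss. This step does not belong to the 86 steps counted.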